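The exam question asks for the reaction `C[N-:2][N+:9]#[C:5]c1cccc(Cl)c1.CN(C)[C:1]#[N:3]>>CN(C)[c:1]1[n:2](C)[n:9][c:5](-c2cccc(Cl)c2)[n:3]1` to be traced from its reactant end to its product end, with the place and height of the transition state and the way the new bonds change.

At the reactant end stand two separate molecules. One partner, `C[N-:2][N+:9]#[C:5]c1cccc(Cl)c1`, is built on the chain N2, N9, C5. N2 bears a methyl group and a formal negative charge, N9 bears a formal positive charge, and N9 is joined to C5 by a triple bond. C5 carries a phenyl ring with a chlorine atom on it. The other partner, `CN(C)[C:1]#[N:3]`, holds a cyano group, with C1 joined to N3 by a triple bond, and C1 carries the dimethylamino group.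

The product `CN(C)[c:1]1[n:3][c:5](-c2cccc(Cl)c2)[n:9][n:2]1C` contains a five-membered ring. In that ring, N2 is bonded to C1 and N9, N9 to C5, C5 to N3, and N3 to C1. Two new bonds are needed, C5-N3 and N2-C1. The methyl group stays on N2, the dimethylamino group on C1 and the chlorophenyl ring on C5.

The step drawn here, read from left to right, is a 1,3-dipolar cycloaddition of a nitrile imine to a cyano group.

Energies and bond orders come next, and they need a convention. What follows is electronic energy at B3LYP-D3(BJ)/def2-SVP in the gas phase, with each barrier counted from the complex of the two partners, wherever nothing else is named. Further, by bond order is meant the Wiberg bond order in the IAO basis, by charge the IAO charge.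

The atoms to watch are the pairs C5 with N3 and N2 with C1. In the calculation, 2% into the stretch of the path in which the bonds change, the electronic energy at B3LYP-D3(BJ)/def2-SVP in the gas phase stands at 8.4 kcal/mol above the complex of the two partners; C5-N3 is 2.31 Å long (bond order 0.10), N2-C1 is 2.81 Å long (0.04).

Where does the transition state lie? The transition state comes at 18% of the stretch of the path in which the bonds change.

How high does the transition state stand? The calculation finds a barrier that comes to 11.1 kcal/mol above the complex of the two partners, in electronic energy at B3LYP-D3(BJ)/def2-SVP in the gas phase. Beside it stands a barrier that comes to 12.8 kcal/mol above the complex of the two partners, in electronic energy at ωB97M-V/def2-TZVP//B3LYP-D3(BJ)/def2-SVP in the gas phase.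

How far have the two forming bonds come at the transition state? Early or late is judged here by the bond orders: on average the two forming bonds have come 16% of their way at the transition state (early under 40%, late over 60%), which makes it early; the place on the way, in per cent of the stretch, is a second measure.

Do C5-N3 and N2-C1 change together or one after the other? Along the path C5-N3 changes before N2-C1.

At which points do the two bonds reach the midpoint of their change? C5-N3 reaches half of its change at 31% of the stretch of the path in which the bonds change; N2-C1 reaches half of its change at 71% of that stretch.

The path has a single stage.

Look again at C5, N3, N2 and C1. On the computed path, 98% into the stretch of the path in which the bonds change, the electronic energy at B3LYP-D3(BJ)/def2-SVP in the gas phase stands at 58.4 kcal/mol below the complex of the two partners; C5-N3 is 1.37 Å long (bond order 1.24), N2-C1 is 1.51 Å long (1.10).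

As computed, the point at 98% of that stretch is not the path's end: its energy stands 20.9 kcal/mol above the minimum at the product end of the path.

Overall the path shows a reaction energy that comes to -79.3 kcal/mol between the minima at the two ends of the path, in electronic energy at B3LYP-D3(BJ)/def2-SVP in the gas phase.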